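The forecaster could see the drawn structures, the bonds that change, the level and the medium, and it could see no number of the calculation. The step in front of it is `N#C[C:7]1=[C:1](c2ccccn2)[O:5][C:10](=[O:9])[C:8]1=[O:4]>>N#C[C:7]([C:1](c1ccccn1)=[O:5])=[C:8]=[O:4].[C-:10]#[O+:9]`. As drawn, from left to right, this step is a loss of carbon monoxide from a furan-2,3-dione to an alpha-oxoketene.

What does the drawing itself give? The ring has five atoms: C7, C1, O5, C10 and C8. C10 carries the carbonyl oxygen O9, and C8 carries the carbonyl oxygen O4. C7 bears the cyano group, and C1 bears a pyridine ring. Two bonds break, O5-C10 and C10-C8, and C10 leaves with O9 as carbon monoxide. The ring opens. O5-C1 rises to a double bond, C8-C7 rises to a double bond, C10-O9 rises to a triple bond, and C7-C1 drops to a single bond. What remains is an open chain in which C7 carries the cyano group and is joined to both C1 and C8.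

Which of the two breaking bonds should give way more readily? The forecaster pictured C10-C8 as a weak link between two electron-poor carbons, and it expected this bond to stretch first and furthest. The forecaster assumed O5-C10 to be stiffer, and it expected that bond to be stretched less at the transition state. It pictured the leaving carbon still tethered through oxygen at that point.

What should set the height of the barrier? The forecaster argued that the cyano group on C7 should stabilise the forming ketene, and it reasoned that the pyridine ring on C1 should conjugate with the forming carbonyl group. It concluded that both groups would ease the barrier.

What should the transition state look like? The forecaster reasoned that the carbon-carbon bond would be stretched a long way, and it reasoned that the carbon-oxygen bond would be partly broken. The forecaster concluded that the transition state would be central.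

How high is the barrier, then? Unless something else is named, an energy here is an electronic energy at ωB97M-V/def2-TZVP on geometries from B3LYP-D3(BJ)/def2-SVP in the gas phase and a barrier is counted from the reactant at its lowest located minimum. The climb to the saddle point comes to a barrier of 28.8 kcal/mol in electronic energy above the reactant at its lowest located minimum at ωB97M-V/def2-TZVP//B3LYP-D3(BJ)/def2-SVP in the gas phase. The blind forecast of 32.0 kcal/mol for the barrier in electronic energy above the reactant at its lowest located minimum at ωB97M-V/def2-TZVP//B3LYP-D3(BJ)/def2-SVP in the gas phase turned out 3.2 kcal/mol too high.

How does the whole step end? From the reactant to carbon monoxide and the ketene, the calculation arrives at a 14.9 kcal/mol reaction energy in electronic energy between the separate, relaxed molecules of the two sides at ωB97M-V/def2-TZVP//B3LYP-D3(BJ)/def2-SVP in the gas phase.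

What motion carries the molecule across the saddle point? The structure there has a single imaginary frequency of 180i cm-1. Of the stretching of the two breaking bonds in the imaginary mode, C10-C8 makes up 68%.

Where does each breaking bond stand at that point? Take the carbon-oxygen bond of the ring. The calculation places O5-C10 at 1.40 Å at the reactant end of the path and O5-C10 at 2.16 Å at the transition state. The forecast of 1.72 Å for O5-C10 turned out 0.44 Å too short.

The carbon-carbon bond stands with C10-C8 at 1.55 Å at the reactant end of the path and C10-C8 at 2.17 Å at the transition state. The forecast of 2.05 Å for C10-C8 turned out 0.12 Å too short, which counts as a hit.

How far has the electronic change come? Charges are IAO charges and bond orders are Wiberg bond orders in the IAO basis, at B3LYP-D3(BJ)/def2-SVP. The leaving carbon carries a charge of 0.47 e on C10 at the reactant end of the path and a charge of 0.25 e on C10 at the transition state. Its carbon neighbour in the ring holds a charge of 0.31 e on C8 at the reactant end of the path and a charge of 0.46 e on C8 at the transition state. The ring oxygen holds a charge of -0.31 e on O5 at the reactant end of the path and a charge of -0.41 e on O5 at the transition state.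

The ring bonds that survive into the ketene appear as O5-C1 with a bond order of 1.64, C8-C7 with a bond order of 1.37 and C7-C1 with a bond order of 1.11. The two carbonyl bonds of the ring appear as C10-O9 with a bond order of 2.44 and C8-O4 with a bond order of 2.04.

That leaves the pair that breaks, and with it the look of the transition state. Here the bond order of C10-C8 at the transition state, 0.29, is larger than that of O5-C10, 0.18. O5-C10 has made 82% of its change in bond order at the transition state, and C10-C8 has made 67% of its change in bond order. The forecast that C10-C8 would stretch first and furthest does not hold: O5-C10 is further along at that point. The two breaking bonds have made 74% of their change in bond order on average. The blind forecast that the transition state would be central does not hold: this is a late transition state.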